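`Cl[c:7]1o[cH:5][cH:8][cH:2]1.O=C1C=CC(=O)[CH:1]=[C:4]1Br`

What is the barrier of this step, and how does its number change with the kind of energy and the starting point of the count?

A ring of six reacting atoms, C7, C2, C8, C5, C4 and C1, carries the bond changes in `Cl[c:7]1o[cH:5][cH:8][cH:2]1.O=C1C=CC(=O)[CH:1]=[C:4]1Br>>O=C1C=CC(=O)[C@@H:1]2[C@@:7]3(Cl)O[C@H:5]([CH:8]=[CH:2]3)[C@:4]12Br`. As drawn, from left to right, this step is a Diels-Alder reaction. C7 bears the chlorine and C4 bears the bromine. C7-C1 and C5-C4 are the two new bonds. C2-C8 rises to a double bond, while C7-C2, C8-C5 and C1-C4 each drop to a single bond. The transition state is endo.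

How high is this saddle point, and what becomes of that height when the kind of energy or the zero of the count is changed? One convention comes first: unless the sentence names something else, read every energy as electronic energy at ωB97M-V/def2-TZVP on geometries from B3LYP-D3(BJ)/def2-SVP in the gas phase and every barrier as measured from the separated molecules. The calculation gives a 16.4 kcal/mol barrier above the separated molecules, in electronic energy at ωB97M-V/def2-TZVP//B3LYP-D3(BJ)/def2-SVP in the gas phase.

Now the kind of energy, starting from that bare value. The zero-point term leads to a 17.1 kcal/mol barrier above the separated molecules, in electronic energy with zero-point energy at ωB97M-V/def2-TZVP//B3LYP-D3(BJ)/def2-SVP in the gas phase. Enthalpy is next, with a 16.7 kcal/mol barrier above the separated molecules, in enthalpy at ωB97M-V/def2-TZVP//B3LYP-D3(BJ)/def2-SVP in the gas phase. The step to free energy brings a 31.0 kcal/mol barrier above the separated molecules, in free energy (harmonic, 1 atm) at ωB97M-V/def2-TZVP//B3LYP-D3(BJ)/def2-SVP in the gas phase. The treatment of low modes after Grimme gives each vibration an entropy between that of a harmonic oscillator and that of a free rotor, closer to the rotor the softer the vibration, and it leaves zero-point energy and enthalpy harmonic. This treatment leads to a 31.5 kcal/mol barrier above the separated molecules, in free energy (low modes after Grimme, 1 atm) at ωB97M-V/def2-TZVP//B3LYP-D3(BJ)/def2-SVP in the gas phase. The standard state comes last, with a 29.1 kcal/mol barrier above the separated molecules, in free energy (harmonic, 1 M) at ωB97M-V/def2-TZVP//B3LYP-D3(BJ)/def2-SVP in the gas phase and a 29.6 kcal/mol barrier above the separated molecules, in free energy (low modes after Grimme, 1 M) at ωB97M-V/def2-TZVP//B3LYP-D3(BJ)/def2-SVP in the gas phase.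

From where is the barrier counted? The two partners also form a complex, and that minimum offers a second zero, with a 24.0 kcal/mol barrier above the complex of the two partners, in electronic energy at ωB97M-V/def2-TZVP//B3LYP-D3(BJ)/def2-SVP in the gas phase. From the same complex comes a 25.3 kcal/mol barrier above the complex of the two partners, in free energy (low modes after Grimme, 1 atm) at ωB97M-V/def2-TZVP//B3LYP-D3(BJ)/def2-SVP in the gas phase. How far apart do the two zeros lie? Counted from the complex of the two partners the barrier in electronic energy at B3LYP-D3(BJ)/def2-SVP in the gas phase is 10.2 kcal/mol higher than counted from the separated molecules. The depth of the complex is no sharp number here: in a double-zeta basis close partners borrow each other's basis functions, and that lowers both the complex and the transition state by a few kcal/mol against the separated molecules.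

Where does the step lead? The step has a reaction energy of 3.2 kcal/mol between the minima at the two ends of the path, in electronic energy at B3LYP-D3(BJ)/def2-SVP in the gas phase. The step shows a reaction energy of -5.1 kcal/mol between the minima at the two ends of the path, in electronic energy at ωB97M-V/def2-TZVP//B3LYP-D3(BJ)/def2-SVP in the gas phase.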